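Which bonds change in the step `C[C@H](c1cccc(C(F)(F)F)c1)[CH:7]=[O+:2][BH3-:1]>>C[C@H](c1cccc(C(F)(F)F)c1)[CH2:7][O:2][BH2:1]`, and what barrier does the step have in the calculation? H1-C7 has to form and B1-H1 has to break, with H1 passing from boron to carbon. The step drawn here, read from left to right, is a hydride shift from boron to carbon in the Lewis adduct of a borane and a carbonyl compound.

In the reactant `[BH3-:1][O+:2]=[CH:7][C@H](C)c1cccc(C(F)(F)F)c1`, B1 carries three hydrogens, H1 among them, and a formal negative charge. B1 is bonded to O2, which carries a formal positive charge, and O2 is joined to C7 by a double bond. The two formal charges cancel, and the molecule is neutral overall. B1 and C7 share no bond as drawn; O2 stands between them. Beyond O2, C7 carries one hydrogen and one carbon substituent. That substituent is a stereocentre bearing a hydrogen, a methyl group and a benzene ring, and the ring carries a trifluoromethyl group meta to the point of attachment. This side chain takes no part in the bonds that change: every change lies among B1, O2, C7 and H1.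

The product `[BH2:1][O:2][CH2:7][C@H](C)c1cccc(C(F)(F)F)c1` is new in the H1-C7 bond: C7 now bears two hydrogens, the former H1 one of them, and C7-O2 drops to a single bond. B1 now bears two hydrogens and stays bonded to O2, drawn single on both sides, and the formal charges on B1 and O2 are gone.

Counted from the reactant at its lowest located minimum: electronic energies, gas phase, geometries from B3LYP-D3(BJ)/def2-SVP throughout. -1.6 kcal/mol: by so much this step's barrier moves from B3LYP-D3(BJ)/def2-SVP, 15.1 kcal/mol, to ωB97M-V/def2-TZVP, 13.5 kcal/mol. Of its class 120 steps are computed alike: for them that move has a median of -1.8 kcal/mol, and eight of ten lie between -2.6 kcal/mol and -0.8 kcal/mol: this step lies inside that span. The barrier at B3LYP-D3(BJ)/def2-SVP with the class's median added came within 1.0 kcal/mol of the barrier at ωB97M-V/def2-TZVP in eight of ten or more of these steps: allow for as much on a next step of the class. On this step itself 15.1 kcal/mol with the median added gives 13.3 kcal/mol, 0.2 kcal/mol from the 13.5 kcal/mol at ωB97M-V/def2-TZVP: within that allowance; with nothing added the two barriers lie 1.6 kcal/mol apart; this step is itself among the 120 steps counted.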